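Consider first the tert-butyl compound, `C/[CH:4]=[CH:2]/[CH2:1][SiH2:9]C(C)(C)C`. Its silicon atom, Si9, carries two hydrogens and a tert-butyl group, and its fourth bond goes to the methylene carbon C1. Next to C1 stands C2, joined by a double bond to C4, and C4 bears a methyl group. All six members undergo one and the same kind of step, here drawn for this compound as `CC(C)(C)[SiH2:9][CH2:1]/[CH:2]=[CH:4]/C>>CC(C)(C)[SiH2:9][C@@H:4](C)[CH:2]=[CH2:1]`. The Si9-C4 bond forms and the Si9-C1 bond breaks. C1-C2 rises to a double bond, and C2-C4 drops to a single bond. Silicon thus passes from one end of the three-carbon unit to the other. In the product, `[CH2:1]=[CH:2][C@H:4](C)[SiH2:9]C(C)(C)C`, C1 is a terminal methylene carbon, and C4 holds silicon, the methyl group, a hydrogen and C2.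

Across the series the atoms C1, C2 and C4 keep their substituents as drawn, and the two hydrogens on Si9 stay in every member. What varies is the third group on Si9, which is bonded directly to the atom that migrates. The members fall into two groups by the atom attached to silicon. In the tert-butyl member it is a saturated carbon bearing three methyl groups. In the other five it is a carbon of a benzene ring, and the variation lies on that ring, with the ring between it and Si9. Four of these five carry their substituent on the ring position opposite the silicon-bearing carbon: the trifluoromethyl group in `C/C=C/C[SiH2]c1ccc(C(F)(F)F)cc1`, the acetyl group in `C/C=C/C[SiH2]c1ccc(C(C)=O)cc1`, the methoxy group in `C/C=C/C[SiH2]c1ccc(OC)cc1` and the nitro group in `C/C=C/C[SiH2]c1ccc([N+](=O)[O-])cc1`. The fifth, `C/C=C/C[SiH2]c1cccc([N+](=O)[O-])c1`, bears a nitro group at a meta position. The 4-nitrophenyl and 3-nitrophenyl members therefore differ solely in the place of one group.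

Two questions are open at this point. How high is the barrier to this migration in each member, and which other quantity changes from member to member along with it? Throughout, barriers are counted from the reactant at its lowest located minimum; unless something else is named they are given in electronic energy, in the gas phase, at ωB97M-V/def2-TZVP//B3LYP-D3(BJ)/def2-SVP.

Beginning with the saturated group on silicon, the calculation finds a barrier of 47.0 kcal/mol in electronic energy above the reactant at its lowest located minimum at ωB97M-V/def2-TZVP//B3LYP-D3(BJ)/def2-SVP in the gas phase for the tert-butyl member. Turning to the ring-bearing members, the barrier in electronic energy above the reactant at its lowest located minimum at ωB97M-V/def2-TZVP//B3LYP-D3(BJ)/def2-SVP in the gas phase for the 4-(trifluoromethyl)phenyl member, 46.0 kcal/mol, and that for the 4-acetylphenyl member, 46.2 kcal/mol, are about the same. A second pair comes from the methoxy compound and the nitro compound with the same ring position occupied: the barrier in electronic energy above the reactant at its lowest located minimum at ωB97M-V/def2-TZVP//B3LYP-D3(BJ)/def2-SVP in the gas phase for the 4-methoxyphenyl member, 45.9 kcal/mol, and that for the 4-nitrophenyl member, 46.0 kcal/mol, are about the same. With the nitro group at the meta position, the migration has a barrier of 46.3 kcal/mol in electronic energy above the reactant at its lowest located minimum at ωB97M-V/def2-TZVP//B3LYP-D3(BJ)/def2-SVP in the gas phase for the 3-nitrophenyl member. The six barriers span a range of 1.1 kcal/mol between the lowest and the highest value of the barrier in electronic energy above the reactant at its lowest located minimum at ωB97M-V/def2-TZVP//B3LYP-D3(BJ)/def2-SVP in the gas phase in the series.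

The reaction energy is the obvious quantity to examine next. Each reactant gives up a double bond at C4 and a bond from silicon to a methylene carbon, and each product gains a terminal double bond and a bond from silicon to a carbon bearing a methyl group. How much does the energy of that exchange vary with the group on silicon? In rising order of the reaction energy in electronic energy between the separate, relaxed molecules of the two sides at ωB97M-V/def2-TZVP//B3LYP-D3(BJ)/def2-SVP in the gas phase: the 4-methoxyphenyl member, 3.2 kcal/mol, and the 4-(trifluoromethyl)phenyl member, 3.4 kcal/mol, and the 4-acetylphenyl member, 3.4 kcal/mol, and the 4-nitrophenyl member, 3.5 kcal/mol, and the tert-butyl member, 3.5 kcal/mol, and the 3-nitrophenyl member, 3.9 kcal/mol, about the same. Placing these values beside the barriers, across the series the barrier in electronic energy above the reactant at its lowest located minimum at ωB97M-V/def2-TZVP//B3LYP-D3(BJ)/def2-SVP in the gas phase shows no usable straight-line relation with the reaction energy in electronic energy between the separate, relaxed molecules of the two sides at ωB97M-V/def2-TZVP//B3LYP-D3(BJ)/def2-SVP in the gas phase.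

The transition state itself remains to be examined. For what concerns its bonding, by bond order is meant the Wiberg bond order in the IAO basis, by charge the IAO charge, at B3LYP-D3(BJ)/def2-SVP. How long is the bond that is being broken at the saddle point? The optimised structures have Si9-C1 measuring 2.37 Å at the transition state of the tert-butyl member, Si9-C1 measuring 2.33 Å at the transition state of the 4-(trifluoromethyl)phenyl member and Si9-C1 measuring 2.34 Å at the transition state of the 4-acetylphenyl member. The remaining three have Si9-C1 measuring 2.34 Å at the transition state of the 4-methoxyphenyl member, Si9-C1 measuring 2.33 Å at the transition state of the 4-nitrophenyl member and Si9-C1 measuring 2.33 Å at the transition state of the 3-nitrophenyl member.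

Where does the saddle point stand between reactant and product? In the calculation, the transition state is central in all six members. How far have the two bonds at silicon come, and which of them has gone further? The two forming and breaking bonds have made 52% of their change in bond order on average at the transition state of the tert-butyl member, and at the transition state of the tert-butyl member, Si9-C4 is less advanced than Si9-C1. For the methoxy compound, the two forming and breaking bonds have made 51% of their change in bond order on average at the transition state of the 4-methoxyphenyl member, and Si9-C1 is further along than Si9-C4 at the transition state of the 4-methoxyphenyl member. The nitro compound with its group opposite silicon gives a parallel account: the two forming and breaking bonds have made 52% of their change in bond order on average at the transition state of the 4-nitrophenyl member, and at the transition state of the 4-nitrophenyl member, Si9-C4 is less advanced than Si9-C1.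

How evenly do the bonds change in each member? The computed values are a synchronicity of 0.59 at the transition state of the tert-butyl member, a synchronicity of 0.60 at the transition state of the 4-(trifluoromethyl)phenyl member and a synchronicity of 0.60 at the transition state of the 4-acetylphenyl member. The three others come out at a synchronicity of 0.59 at the transition state of the 4-methoxyphenyl member, a synchronicity of 0.61 at the transition state of the 4-nitrophenyl member and a synchronicity of 0.61 at the transition state of the 3-nitrophenyl member.

Then the charges on the reacting atoms, compared between the two kinds of group on silicon. The tert-butyl compound carries a charge of 0.85 e on Si9 at the transition state of the tert-butyl member, a charge of -0.46 e on C1 and a charge of -0.27 e on C4. The ring-bearing compound with the nitro group opposite silicon carries a charge of 0.86 e on Si9 at the transition state of the 4-nitrophenyl member, a charge of -0.46 e on C1 and a charge of -0.26 e on C4.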